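The step under discussion is `C1N(CCN(C1)c1cc(c(Cl)cc1)OC)C(Cn1c(C)[c:7]([Cl:4])c(C)n1)=O.c1c[c:5](ccc1F)[O-:1]>>c1(cc[c:5]([O:1][c:7]2c(nn(CC(=O)N3CCN(c4ccc(Cl)c(OC)c4)CC3)c2C)C)cc1)F.[Cl-:4]`. In the substrate, C7 is a ring carbon that bears Cl4, and each of its two ring neighbours carries a methyl group. That ring has five members, two of them adjacent nitrogens, and one of these nitrogens bears the methylene group of the amide side chain. In the 4-fluorophenoxide, O1 carries the formal negative charge and is bonded to C5, with the fluorine para to it. Between the two sides of the equation C7-O1 forms and C7-Cl4 breaks, and chloride appears as the second product. What happens here is an attack by an anion on a halogen-bearing aromatic carbon.

How high is the barrier of this step, and what exactly does that phrase denote? Which kind of energy is meant, and from which zero is it counted? One convention is needed for any answer: the zero is the separated molecules, with gas-phase electronic energy, unless noted. The source of both energies and geometries is a neural network potential, OrbMol v2.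

The calculation gives the step a barrier of 17.9 kcal/mol, in electronic energy, above the isolated molecules. Free energy is the next kind to consider. In the treatment of low modes after Grimme, each vibration's entropy is placed between that of a harmonic oscillator and that of a free rotor, closer to the rotor the softer the vibration, while zero-point energy and enthalpy stay harmonic. Free energy gives the step a barrier of 31.6 kcal/mol, in free energy (low modes after Grimme, 1 atm and 298 K), above the separate molecules. The barrier from the separate molecules grows by 13.7 kcal/mol when free energy replaces electronic energy. A single initial conformer stands behind the barrier.

From which zero, then, is the barrier counted? Two partners offer two zeros: the molecules apart, and the pair that they form. In electronic energy, the computed step has a barrier of 42.4 kcal/mol, in electronic energy, above the partners' complex. The electronic barrier is 24.5 kcal/mol higher from the complex of both partners than from the separate molecules. In free energy, the same saddle point shows a barrier of 42.6 kcal/mol, in free energy, above the partners' complex.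

This step has a -9.7 kcal/mol reaction energy, in electronic energy, between the two end minima, the products lying together as one complex (a count from the complex of the reactants, not from the separate molecules). The potential stands in for ωB97M-V in def2-TZVPD. To agree with DFT on steps of this kind, the energy of the saddle point was lowered by three tenths of a kcal/mol.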